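`Fc1ccccc1/[CH:8]=[CH:2]\[CH2:1][N:3]=[N+:4]=[N-:9]`

N9-C8 has to form and N3-C1 has to break: that much I read straight from `Fc1ccccc1/[CH:8]=[CH:2]\[CH2:1][N:3]=[N+:4]=[N-:9]>>Fc1ccccc1[C@@H:8]([N:9]=[N+:4]=[N-:3])[CH:2]=[CH2:1]`. As drawn, from left to right, this step is a [3,3]-sigmatropic shift of an allylic azide (Winstein rearrangement). I walk along the chain now. N3 is bonded to C1, C1 to C2, and C2 to C8 by the drawn double bond. N9 is the terminal nitrogen of the azide, and N4 is its central atom. C8 carries a fluorophenyl ring, with the fluorine on the ring carbon next to the point of attachment. C1 carries only hydrogens besides N3. The carbon chain has to reorganise as well: C2-C8 drops to a single bond, and C1-C2 rises to a double bond. The azide is drawn with two double bonds on both sides, so the drawing tells me nothing about what happens inside it. I write down my questions. Does anything form between the two ends of the path? What do the reacting bonds look like at the saddle point? How high is the climb?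

I take the path itself now. Along the path the bonds change in one stage. I fix my yardstick at the two ends: the old bond has an N3-C1 distance of 1.48 Å at the reactant end of the path, the new one an N9-C8 distance of 1.48 Å at the product end of the path. The saddle point has lengths of 2.12 Å for N9-C8 and 2.22 Å for N3-C1 at the transition state. It carries a single imaginary frequency of 281i cm-1.

Lengths alone leave me short of a measure of progress, so I turn to bond orders. Here bond orders are Wiberg bond orders in the IAO basis and charges are IAO charges, at B3LYP-D3(BJ)/def2-SVP. The two reacting bonds stand at an N9-C8 bond order of 0.35 at the transition state and an N3-C1 bond order of 0.29. Which of them has come further? I put the two side by side: N9-C8 has covered 38% of the way to its product bond order, and N3-C1 has covered 70% of the way to its product bond order. Along the path N9-C8 lags behind N3-C1. Where does that place the saddle point between the ends? The two forming and breaking bonds have made 54% of their change in bond order on average at the transition state, and this is a central transition state. Inside the azide I find an N9-N4 bond order of 1.86 at the transition state and an N4-N3 bond order of 1.95.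

Now the charge on the atoms of the new bond. What happens at N9? The calculation has N9 with a charge of -0.19 e at the reactant end of the path and N9 with a charge of -0.33 e at the transition state. And at C8? I read C8 with a charge of -0.14 e at the reactant end of the path and C8 with a charge of -0.03 e at the transition state.

Now the height. I name my terms: the setting, unless another is named: enthalpy, ωB97M-V/def2-TZVP//B3LYP-D3(BJ)/def2-SVP, the gas phase, with a barrier measured from the reactant at its lowest located minimum. The climb comes out as a 28.0 kcal/mol barrier at ωB97M-V/def2-TZVP//B3LYP-D3(BJ)/def2-SVP in the gas phase, in enthalpy, above the reactant at its lowest located minimum. Where does the step end? It ends with a reaction energy of 0.1 kcal/mol at ωB97M-V/def2-TZVP//B3LYP-D3(BJ)/def2-SVP in the gas phase, in enthalpy, between the reactant and the product, each at its lowest located minimum.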